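Bonds to make and break: in `O=[N+]([O-])/[CH:2]=[CH:7]\[O:4][CH2:1][CH:9]=[CH2:6]>>O=[N+]([O-])[C@@H:2]([CH2:6][CH:9]=[CH2:1])[CH:7]=[O:4]`, C2-C6 has to be made and O4-C1 has to be broken. The step drawn here, read from left to right, is a Claisen-type [3,3]-sigmatropic rearrangement of an allyl vinyl or allyl aryl ether, sulfide or amine.

Left side, the reactant: an open-chain ether. O4 carries the allyl group through C1, with C1 joined to C9 and C9 double-bonded to the end carbon C6. O4 is also bonded to the vinyl carbon C7, and C7 is double-bonded to C2. C2 carries a nitro group, drawn cis to O4 across that double bond.

Right side, the product: an aldehyde, with C7 as the formyl carbon and O4 as its oxygen. Next to it, C2 is a stereocentre carrying one hydrogen, the nitro group, the formyl group and, through C6, the allyl chain. C7-O4 rises to a double bond and C2-C7 drops to a single bond. In the chain, C9-C6 drops to a single bond and C1-C9 rises to a double bond, leaving C1 as the methylene end.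

Reaction energies are differences between the reactant and the product, each at its lowest located minimum; all energies are electronic energies in the gas phase; one set of geometries, optimised at B3LYP-D3(BJ)/def2-SVP, serves both levels. For this step the calculation gives a reaction energy of -16.6 kcal/mol at M06-2X/def2-TZVP and of -19.2 kcal/mol at ωB97M-V/def2-TZVP: the reaction energy shifts by -2.6 kcal/mol. Over 2,197 counted steps of this class, the shift has a median of -2.6 kcal/mol, eight of ten from -3.4 kcal/mol to -1.4 kcal/mol; among those counted, this step lies inside that span. On a further step of the class, the class's rule gives its reaction energy at ωB97M-V/def2-TZVP as the one at M06-2X/def2-TZVP less 2.6 kcal/mol, allowing 1.2 kcal/mol, that span's farthest reach from its median; what the margin covers is the shift's spread among the counted steps, not the error of either level. On this step -16.6 kcal/mol less 2.6 kcal/mol gives -19.2 kcal/mol, which is the value computed at ωB97M-V/def2-TZVP to the tenth.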